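`COC(=O)[C@:6]12C[C@H](C(F)(F)C(F)(F)F)[C@H:7]([CH:1]=[CH:2]1)[O:8][C:9]2=O`

The structures first. C6 is a ring carbon that carries the methyl ester group. It is bonded to C9, the carbonyl carbon of the lactone bridge, and to C2. C7, at the other end of that bridge, carries the bridge oxygen O8 and stands next to the ring carbon that bears the pentafluoroethyl group. C1 and C2 share the ring double bond.

The step as drawn is `COC(=O)[C@:6]12C[C@H](C(F)(F)C(F)(F)F)[C@H:7]([CH:1]=[CH:2]1)[O:8][C:9]2=O>>COC(=O)[C:6]1=[CH:2][CH:1]=[CH:7][C@@H](C(F)(F)C(F)(F)F)C1.O=[C:9]=[O:8]`.

The step drawn here, read from left to right, is a retro-Diels-Alder loss of carbon dioxide from the bicyclic adduct of a 2-pyrone and an alkene.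

Which bonds change? Two bonds break, C6-C9 and C7-O8. C6-C2, C1-C7 and O8-C9 rise to double bonds, and C2-C1 drops to a single bond. The six-membered ring then holds a diene with the ester group on C6, and O8 and C9 leave as carbon dioxide.

What might be expected from these structures? The forecaster reasoned that the ester group on C6 would stabilise radical or anionic character at that carbon as C6-C9 stretched. The forecaster judged C6-C9 to be weak as a bond from a quaternary carbon to a carbonyl carbon, and it thought C7-O8 a stiffer bond. From this one would expect C6-C9 to change before C7-O8. It expected a single concerted stage with no intermediate. The forecaster reasoned that a strongly exothermic step should have an early transition state. The forecaster also guessed a height for the barrier.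

Now the path itself. What follows is electronic energy at B3LYP-D3(BJ)/def2-SVP in the gas phase wherever nothing else is named, with each barrier counted from the minimum at the reactant end of the path. The charges are IAO charges and the bond orders are of Wiberg's kind, in the IAO basis.

Take C6-C9 and C7-O8 at the reactant side of the path: at 3% of the stretch of the path in which the bonds change the electronic energy at B3LYP-D3(BJ)/def2-SVP in the gas phase is 8.2 kcal/mol above the minimum at the reactant end of the path, with C6-C9 at 1.55 Å (bond order 0.88), C7-O8 at 1.62 Å (0.81).

Do the two bonds change together or one after the other? C6-C9 is half changed at 56% of the stretch of the path in which the bonds change, while C7-O8 is half changed at 39% of that stretch. The blind forecast that C6-C9 would change before C7-O8 along the path does not hold: along the path C6-C9 lags behind C7-O8. The forecast that the path would run in one stage holds: along the path the bonds change in one stage.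

Where does the transition state lie? The transition state lies at 50% of the stretch of the path in which the bonds change.

How do C6-C9 and C7-O8 compare at that saddle point? At the transition state, C6-C9 is less advanced than C7-O8. As for its position on the path, the blind forecast that the transition state would be early does not hold: judged by how far the bond changes have come at the transition state, 54% on average (under 40% early, over 60% late), the transition state is central; the per cent of the stretch says where it lies on the way, which is another measure.

How high is the pass? The calculation gives a barrier in electronic energy above the minimum at the reactant end of the path at ωB97M-V/def2-TZVP//B3LYP-D3(BJ)/def2-SVP in the gas phase that comes to 36.5 kcal/mol. Beside it stands a barrier in electronic energy above the minimum at the reactant end of the path at B3LYP-D3(BJ)/def2-SVP in the gas phase that comes to 29.7 kcal/mol. The blind forecast of 28.0 kcal/mol for the barrier in electronic energy above the minimum at the reactant end of the path at B3LYP-D3(BJ)/def2-SVP in the gas phase was 1.7 kcal/mol too low, which counts as a hit.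

What remains of C6-C9 and C7-O8 on the product side of the saddle point? At 98% of the stretch of the path in which the bonds change the electronic energy at B3LYP-D3(BJ)/def2-SVP in the gas phase is 8.5 kcal/mol above the minimum at the reactant end of the path, with C6-C9 at 2.42 Å (bond order 0.07), C7-O8 at 2.40 Å (0.03).

The point at 98% of that stretch is not the path's end: its energy stands 23.2 kcal/mol above the minimum at the product end of the path. The whole step comes with a -14.7 kcal/mol reaction energy in electronic energy between the minima at the two ends of the path at B3LYP-D3(BJ)/def2-SVP in the gas phase.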